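Notes to self on this step, starting with what sits at the reacting atoms: `C=CC[N+:5](=[CH2:9])[O-:2].C/[CH:8]=[CH:4]/[N+](=O)[O-]>>C=CC[N:5]1[CH2:9][C@@H:4]([N+](=O)[O-])[C@H:8](C)[O:2]1`.

On the left, N5 carries an allyl group, the oxygen O2 and a doubly bonded methylene end, C9. C9 bears two hydrogens and nothing else. N5 is drawn with a formal plus charge and O2 with a formal minus charge. In the other molecule, C4 and C8 are joined by a double bond drawn trans. C4 bears the nitro group and one hydrogen. C8 bears a methyl group and one hydrogen. Each alkene carbon therefore has one group on it apart from hydrogen, and the two groups are different.

The step drawn here, read from left to right, is a 1,3-dipolar cycloaddition of a nitrone to an alkene.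

Now pair the atoms by their labels. The methylene end C9 goes to C4, the carbon with the nitro group, and O2 goes to C8, the carbon with the methyl group. Two bonds form: C9-C4 and O2-C8. In the same step, C9-N5 drops to a single bond and C4-C8 drops to a single bond. N5-O2 is drawn as a single bond on both sides of the arrow. The right side carries no formal charge on N5 or O2.

Walking round the product gives N5, C9, C4, C8, O2 and back to N5, a ring of five atoms. C9 is now a ring methylene between N5 and C4. O2 stands between C8 and N5, and the ring keeps its nitrogen-oxygen link. The nitro group stays on C4 and the methyl group stays on C8, and both of these ring carbons are drawn as stereocentres, each with one hydrogen. The allyl group stays on N5, with its terminal double bond drawn unchanged on the right, and the nitro group is also drawn unchanged.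

At the saddle point the reacting atoms form a ring of five atoms, and the shape is exo.

How far a bond has come means the share that it has made of its change in Wiberg bond order between the path's two ends; energies are electronic, at B3LYP-D3(BJ)/def2-SVP, in the gas phase, counted from the complex of the two partners. 10.7 kcal/mol up to the saddle point, -21.7 kcal/mol from end to end of the path. At the saddle point C9-C4 measures 2.27 Å (bond order 0.33) and O2-C8 measures 1.94 Å (bond order 0.44). There the two forming bonds have come 40% of their way on the mean; in its class, 415 steps computed alike, the median is 39% and eight of ten lie between 30% and 42%: this step lies inside that span. Halved at the median of their reaction energies, -20.9 kcal/mol, these steps show a median of 37% at the saddle points of the more downhill half and of 41% in the other half: in this class the bonds have come less far at the saddle points of the more downhill steps; this step is of the more downhill half. Three classes, computed alike and ordered by their median reaction energies, each with that median and, behind it, the median of how far the bonds have come at its saddle points: a Diels-Alder reaction, 3,848 steps: -34.9 kcal/mol, 35%; this step's class, 415 steps: -20.9 kcal/mol, 39%; a loss of dinitrogen from a 2,5-disubstituted tetrazole to a nitrile imine, 74 steps: +20.4 kcal/mol, 68%. On a next step of this step's class allow for 9 points to either side of the class's median: eight of ten or more of its steps lie within that; less far the more downhill that next step is.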